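The forecaster thought first of a dipole with three heavy atoms closing onto an alkene that bears a nitro group, and it reasoned that a ring with two nitrogen atoms would result. The structures as drawn can be read directly: partner A is `[CH:2]#[N+:4][NH-:6]`, which bears C2, N4 and N6, and partner B is `C/[CH:7]=[CH:3]/[N+](=O)[O-]`, which bears C3 and C7. In partner A the carbon C2 is joined to N4, and N4 to N6, which bears a hydrogen atom and the formal negative charge. In partner B the carbon C3 bears the nitro group and C7 bears the methyl group. In the product `C[C@H:7]1[NH:6][N:4]=[CH:2][C@@H:3]1[N+](=O)[O-]` these five atoms make up one ring. Two new bonds are needed for it: C2-C3 forms between the carbon end of partner A and the nitro-bearing carbon, and N6-C7 forms between the nitrogen end and the methyl-bearing carbon. The whole change is written `[CH:2]#[N+:4][NH-:6].C/[CH:7]=[CH:3]/[N+](=O)[O-]>>C[C@H:7]1[NH:6][N:4]=[CH:2][C@@H:3]1[N+](=O)[O-]`.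

The forecaster reasoned that the carbon end of the dipole should be its more reactive terminus. It thought that the two carbon atoms to be joined would both be easy to reach, so the carbon-carbon contact should be the tighter one at the saddle point. The forecaster argued that the methyl group and a less nucleophilic nitrogen terminus would slow the other end, so the nitrogen-carbon contact was expected to be noticeably longer. For the barrier the forecaster judged that both partners should be very reactive, and it assumed that the absence of any surrounding medium would spare a penalty. It reasoned that the count from the complex would include the cost of locking the two partners into a cyclic arrangement. The forecaster expected a strong release of free energy, and it concluded that the saddle point should therefore come early, with both new contacts expected to stand long beside their final values.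

The geometry comes before any energy. At the saddle point the reacting atoms form a ring of five atoms, and the optimised structure has C2-C3 at 2.37 Å at the transition state. The forecast of 2.20 Å for C2-C3 came out 0.17 Å too short. At the other end of the ring the calculation finds N6-C7 at 2.26 Å. For this second contact, the forecast of 2.50 Å for N6-C7 came out 0.24 Å too long. The distances that remain to be closed can be judged against C2-C3 at 1.51 Å at the product end of the path and N6-C7 at 1.48 Å. On the course of the reaction, the path has a single stage, and along the path N6-C7 and C2-C3 change together.

How far the electrons have moved is a separate question, and for it a convention is needed: the bond orders are of Wiberg's kind, in the IAO basis and the charges are IAO charges, at B3LYP-D3(BJ)/def2-SVP. By this count the bond order of C2-C3 at the transition state, 0.23, and that of N6-C7, 0.28, are about the same. Expressed as progress, the two forming bonds have made 25% of their change in bond order on average at the transition state. As to the place of the saddle point, the blind forecast that the transition state would be early holds: this is an early transition state.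

The shapes of the two molecules have to change as well, and the energies need their convention: the level is ωB97M-V/def2-TZVP//B3LYP-D3(BJ)/def2-SVP in the gas phase and the energies are given in free energy (low modes after Grimme, 1 M), unless something else is named; a barrier is counted from the complex of the two partners. For the cost of bending, the electronic distortion energy of partner A at B3LYP-D3(BJ)/def2-SVP in the gas phase, 11.3 kcal/mol, is larger than that of partner B, 5.3 kcal/mol. Against this cost stands an electronic interaction energy of -16.0 kcal/mol between the two distorted partners at the transition state at B3LYP-D3(BJ)/def2-SVP in the gas phase. The ring closure as a whole has a reaction energy in free energy (low modes after Grimme, 1 M) between the minima at the two ends of the path at ωB97M-V/def2-TZVP//B3LYP-D3(BJ)/def2-SVP in the gas phase that comes to -53.3 kcal/mol. The climb to the saddle point comes out as a barrier of 11.5 kcal/mol in free energy (low modes after Grimme, 1 M) above the complex of the two partners at ωB97M-V/def2-TZVP//B3LYP-D3(BJ)/def2-SVP in the gas phase. On that height, the blind forecast of 12.0 kcal/mol for the barrier in free energy (low modes after Grimme, 1 M) above the complex of the two partners at ωB97M-V/def2-TZVP//B3LYP-D3(BJ)/def2-SVP in the gas phase came out 0.5 kcal/mol too high, which counts as a hit.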